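I read the drawing first: `C[C:1](=[CH2:2])/[CH:6]=[C:7](/Cl)[CH3:8]>>C/[C:1]([CH3:2])=[CH:6]/[C:7](Cl)=[CH2:8]`. C7 carries the chlorine and the methyl carbon C8. C1 carries a methyl group and the methylene end C2. C6 joins C1 and C7 and bears one hydrogen. The two double bonds are C1-C2 and C7-C6, linked through C6-C1.

The step drawn here, read from left to right, is a [1,5]-sigmatropic hydrogen shift.

I commit to the bookkeeping. H8-C8 breaks and H8-C2 forms. C1-C2 drops to a single bond. C6-C1 rises to a double bond. C7-C6 drops to a single bond. C8-C7 rises to a double bond.

The forecaster reasoned that the hydrogen had to bridge two distant carbons. It argued that the diene had to pay conformational energy to bring its ends close. It judged that the chlorine and the methyl group would change little, and it expected a barrier a little below the parent's. The forecaster judged a trisubstituted internal double bond in place of a terminal methylene to be stabilizing. It thought the new methylene on the chlorinated carbon roughly neutral. The forecaster concluded that the step should be mildly exothermic.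

How high is the climb? I need a number now. Energies are given in electronic energy at ωB97M-V/def2-TZVP//B3LYP-D3(BJ)/def2-SVP in the gas phase and a barrier is counted from the reactant at its lowest located minimum, unless something else is named. The climb comes out as a barrier of 37.5 kcal/mol at ωB97M-V/def2-TZVP//B3LYP-D3(BJ)/def2-SVP in the gas phase, in electronic energy, above the reactant at its lowest located minimum. The blind forecast of 34.0 kcal/mol for the barrier in electronic energy above the reactant at its lowest located minimum at ωB97M-V/def2-TZVP//B3LYP-D3(BJ)/def2-SVP in the gas phase came out 3.5 kcal/mol too low.

I move the zero next. The minimum at the reactant end of the path is a starting point of its own. From it I get a barrier of 38.4 kcal/mol at ωB97M-V/def2-TZVP//B3LYP-D3(BJ)/def2-SVP in the gas phase, in electronic energy, above the minimum at the reactant end of the path.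

Now I keep the geometries and swap the method. The barrier in electronic energy above the reactant at its lowest located minimum in the gas phase, always with the saddle point and the minima on both sides as optimised at B3LYP-D3(BJ)/def2-SVP, comes to 34.0 kcal/mol at B3LYP-D3(BJ)/def2-SVP, 37.2 kcal/mol at M06-2X/6-31G(d), 32.2 kcal/mol at PBE0-D3(BJ)/def2-SVP and 37.5 kcal/mol at ωB97M-V/def2-TZVP. I set two of these against the method that made the geometries. With B3LYP-D3(BJ)/def2-SVP as the reference, M06-2X/6-31G(d)//B3LYP-D3(BJ)/def2-SVP gives a barrier, counted from the reactant at its lowest located minimum, that is 3.2 kcal/mol higher, in electronic energy in the gas phase. The second comparison comes straight after it. With B3LYP-D3(BJ)/def2-SVP as the reference, PBE0-D3(BJ)/def2-SVP//B3LYP-D3(BJ)/def2-SVP gives a barrier, counted from the reactant at its lowest located minimum, that is 1.8 kcal/mol lower, in electronic energy in the gas phase.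

I add a continuum medium last. Going from the gas phase to a conductor-like polarizable continuum model of toluene at B3LYP-D3(BJ)/def2-SVP, in electronic energy, moves the barrier, counted from the reactant at its lowest located minimum, by 0.2 kcal/mol: the two values count as about the same. I try the other model of that medium. Going from the gas phase to the SMD (solvation model based on density) continuum model of toluene at B3LYP-D3(BJ)/def2-SVP, in electronic energy, moves the barrier, counted from the reactant at its lowest located minimum, by 0.0 kcal/mol: the two values count as about the same. Then I change the medium itself. Going from the gas phase to a conductor-like polarizable continuum model of acetonitrile at B3LYP-D3(BJ)/def2-SVP, in electronic energy, moves the barrier, counted from the reactant at its lowest located minimum, by 0.3 kcal/mol: the two values count as about the same. One model remains. Going from the gas phase to the SMD (solvation model based on density) continuum model of acetonitrile at B3LYP-D3(BJ)/def2-SVP, in electronic energy, moves the barrier, counted from the reactant at its lowest located minimum, by 0.2 kcal/mol: the two values count as about the same.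

Where does the step lead? The step ends with a reaction energy of -0.6 kcal/mol at ωB97M-V/def2-TZVP//B3LYP-D3(BJ)/def2-SVP in the gas phase, in electronic energy, between the reactant and the product, each at its lowest located minimum. The blind forecast of -3.0 kcal/mol for the reaction energy in electronic energy between the reactant and the product, each at its lowest located minimum at ωB97M-V/def2-TZVP//B3LYP-D3(BJ)/def2-SVP in the gas phase came out 2.4 kcal/mol too low. The path has a reaction energy of 0.3 kcal/mol at ωB97M-V/def2-TZVP//B3LYP-D3(BJ)/def2-SVP in the gas phase, in electronic energy, between the minima at the two ends of the path. I also find a reaction energy of 0.2 kcal/mol at B3LYP-D3(BJ)/def2-SVP in the gas phase, in electronic energy, between the minima at the two ends of the path.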